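`[Pd+:2](<-[P:6](c1ccccc1)(c1ccccc1)c1ccccc1)(<-[OH:5][B-:1]([c:4]1ccc(F)cc1)(O)O)[c:3]1c(C(C)C)n(CC(C)C)c(=O)c(-n2cccn2)n1`

A: Two aryl groups meet here. The fluorophenyl ring carries C4 and hangs on B1, while the pyrazinone ring carries C3 and sits on Pd2.

B: That ring also bears an isopropyl group beside C3, an isobutyl group on its nitrogen, a carbonyl, and a pyrazolyl group attached through nitrogen. Here is the step: `[Pd+:2](<-[P:6](c1ccccc1)(c1ccccc1)c1ccccc1)(<-[OH:5][B-:1]([c:4]1ccc(F)cc1)(O)O)[c:3]1c(C(C)C)n(CC(C)C)c(=O)c(-n2cccn2)n1>>[Pd:2]([c:3]1c(n(CC(C)C)c(=O)c(-n2nccc2)n1)C(C)C)(<-[OH:5][B:1](O)O)(<-[P:6](c1ccccc1)(c1ccccc1)c1ccccc1)[c:4]1ccc(F)cc1`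

A: Where do these shapes and numbers come from?

B: Both energies and geometries rest on a neural network potential, OrbMol v2.

A: What else sits on the metal?

B: P6 belongs to triphenylphosphine. O5 sits there as well, an oxygen of the boronate that gives both its electrons to Pd2. B1 carries O5, C4 and hydroxy groups, with a negative charge, and Pd2 carries a positive one.

A: Which group moves?

B: The fluorophenyl ring, through C4. As drawn, the step is a transmetalation from boron to palladium. The bond Pd2-C4 is completed, and C4-B1 is lost.

A: Where does C4 stand before it moves?

B: The drawing leaves it out, but C4 bridges B1 and Pd2 from the start. In the first minimum Pd2-C4 is 2.33 Å, at the saddle point 2.16 Å, in the second minimum 2.03 Å. C4-B1 goes from 1.66 Å in the first minimum to 2.02 Å at the transition state.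

A: What happens to the shape at boron along the way?

B: The sum of the three oxygen-boron-oxygen angles at B1 is 329° in the first minimum, 344° at the saddle and 360° in the second minimum.

A: How are the neighbours of Pd2 arranged at the saddle?

B: At the transition state the four atoms on Pd2 pair off, C4 across from P6 and O5 across from C3. Pd2-P6 is 2.26 Å in the first minimum, 2.31 Å in the transition structure and 2.38 Å in the second minimum. Pd2-O5 goes from 2.12 Å in the first minimum to 2.15 Å at the saddle point. Pd2-C3 runs from 1.98 Å in the first minimum to 1.99 Å in the transition structure and to 1.99 Å in the second minimum.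

A: What level of theory stands behind the energies?

B: The potential imitates ωB97M-V in def2-TZVPD.

A: And where is the zero?

B: Gas-phase electronic energy is meant, counted from the starting minimum, if nothing else is said. The path crosses a saddle point 12.2 kcal/mol above the start in electronic energy and carries 11.3 kcal/mol as the free energy of activation at 298 K (low modes treated after Grimme). The path was traced from a single initial conformer.

A: Where does the path come down?

B: The step ends 8.0 kcal/mol below its start in electronic energy. In free energy at 298 K, the end minus the start is -9.2 kcal/mol. That leaves 20.2 kcal/mol in electronic energy for the reverse step.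

A: How much of the coupling does this cover?

B: Only this step of the coupling was computed, starting from the bound boronate.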